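In `CC(C)(C)[N+:5](=[CH2:6])[O-:7]` a tert-butyl group sits on N5, C6 is a methylene end with two hydrogens, and O7 carries the formal negative charge. In `C1CC1[C:9]#[CH:3]` a cyclopropyl group sits on C9, and C3 is the terminal carbon with one hydrogen. The step as drawn is `CC(C)(C)[N+:5](=[CH2:6])[O-:7].C1CC1[C:9]#[CH:3]>>CC(C)(C)[N:5]1[CH2:6][CH:3]=[C:9](C2CC2)[O:7]1`. As drawn, from left to right, this step is a 1,3-dipolar cycloaddition of a nitrone to an alkyne. Bonds C6-C3 and O7-C9 form, C6-N5 drops to a single bond, and C3-C9 is drawn as a double bond in the product. The product ring holds five atoms: N5, C6, C3, C9 and O7.

The forecaster reasoned that C6 would lack a conjugating substituent that could raise the price of distorting the dipole. The forecaster judged the cyclopropyl group to be a weak donor that should leave the alkyne unactivated. It reasoned that distorting a linear triple bond would cost energy and push the barrier up. For the reaction energy, the forecaster reasoned that two strong sigma bonds would replace the alkyne pi bond and the weaker nitrone pi system. It also expected the ring double bond to be retained.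

Which number stands for the barrier depends on a convention. Here, the level is ωB97M-V/def2-TZVP//B3LYP-D3(BJ)/def2-SVP in the gas phase, the energies are given in electronic energy and a barrier is counted from the separated molecules, unless something else is named. The climb to the saddle point comes out as a barrier of 12.8 kcal/mol above the separated molecules, in electronic energy at ωB97M-V/def2-TZVP//B3LYP-D3(BJ)/def2-SVP in the gas phase. The blind forecast of 15.5 kcal/mol for the barrier in electronic energy above the separated molecules at ωB97M-V/def2-TZVP//B3LYP-D3(BJ)/def2-SVP in the gas phase came out 2.7 kcal/mol too high.

That count starts from the separated molecules. The two partners also form a complex, a minimum of its own at the reactant end of the path. The same saddle point has a barrier of 19.1 kcal/mol above the complex of the two partners, in electronic energy at ωB97M-V/def2-TZVP//B3LYP-D3(BJ)/def2-SVP in the gas phase. The geometry's own level offers a second look at the distance between these two starting points. Counted from the complex of the two partners the barrier in electronic energy at B3LYP-D3(BJ)/def2-SVP in the gas phase is 8.0 kcal/mol higher than counted from the separated molecules. Keep basis-set superposition in mind: with a double-zeta basis, partners that sit close use each other's basis functions, so the complex and the saddle point both come out a few kcal/mol too low relative to the separated molecules.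

The next thing to vary is the level of theory, with the geometries left alone. With the saddle point and the minima on both sides kept as optimised at B3LYP-D3(BJ)/def2-SVP, the barrier in electronic energy above the separated molecules in the gas phase comes to 7.9 kcal/mol at B3LYP-D3(BJ)/def2-SVP, 10.3 kcal/mol at PBE0-D3(BJ)/def2-TZVP, 13.3 kcal/mol at ωB97X-D/6-311+G(d,p), 14.5 kcal/mol at ωB97X-D/def2-TZVP and 12.8 kcal/mol at ωB97M-V/def2-TZVP. Each shift can also be stated against the geometry's own level. First, set against B3LYP-D3(BJ)/def2-SVP, PBE0-D3(BJ)/def2-TZVP//B3LYP-D3(BJ)/def2-SVP raises the barrier, counted from the separated molecules, by 2.4 kcal/mol; both barriers are in electronic energy in the gas phase. Second, set against B3LYP-D3(BJ)/def2-SVP, ωB97X-D/6-311+G(d,p)//B3LYP-D3(BJ)/def2-SVP raises the barrier, counted from the separated molecules, by 5.4 kcal/mol; both barriers are in electronic energy in the gas phase. Third, set against B3LYP-D3(BJ)/def2-SVP, ωB97X-D/def2-TZVP//B3LYP-D3(BJ)/def2-SVP raises the barrier, counted from the separated molecules, by 6.6 kcal/mol; both barriers are in electronic energy in the gas phase.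

Solvent models come last, at the geometry's own level. The barrier, counted from the separated molecules, rises by 3.6 kcal/mol on the way from the gas phase into a conductor-like polarizable continuum model of acetonitrile, at B3LYP-D3(BJ)/def2-SVP, in electronic energy; the barrier, counted from the separated molecules, rises by 2.9 kcal/mol on the way from the gas phase into the SMD (solvation model based on density) continuum model of acetonitrile, at B3LYP-D3(BJ)/def2-SVP, in electronic energy. The barrier, counted from the separated molecules, rises by 2.0 kcal/mol on the way from the gas phase into a conductor-like polarizable continuum model of toluene, at B3LYP-D3(BJ)/def2-SVP, in electronic energy; the barrier, counted from the separated molecules, rises by 1.8 kcal/mol on the way from the gas phase into the SMD (solvation model based on density) continuum model of toluene, at B3LYP-D3(BJ)/def2-SVP, in electronic energy.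

The path ends at the product ring. The step has a -44.3 kcal/mol reaction energy between the minima at the two ends of the path, in electronic energy at ωB97M-V/def2-TZVP//B3LYP-D3(BJ)/def2-SVP in the gas phase. The geometry's own level has a -41.4 kcal/mol reaction energy between the minima at the two ends of the path, in electronic energy at B3LYP-D3(BJ)/def2-SVP in the gas phase. The two sides have a -50.6 kcal/mol reaction energy between the separate, relaxed molecules of the two sides, in electronic energy at ωB97M-V/def2-TZVP//B3LYP-D3(BJ)/def2-SVP in the gas phase. The blind forecast of -37.0 kcal/mol for the reaction energy in electronic energy between the separate, relaxed molecules of the two sides at ωB97M-V/def2-TZVP//B3LYP-D3(BJ)/def2-SVP in the gas phase came out 13.6 kcal/mol too high.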